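I read the drawing: `COC(=O)[C:2]#[N+:5][N-:4]C.C1CC1[N:1]=[CH2:7]>>COC(=O)[C:2]1=[N:5][N:4](C)[CH2:7][N:1]1C1CC1`. On the left, C2 carries the ester group and is drawn triple-bonded to N5. N5 bears a formal plus charge. N4 bears a formal minus charge and a methyl group. In the other molecule, N1 carries the cyclopropyl group and is double-bonded to C7, a methylene end. On the right, C2 is bonded to N1 and N4 is bonded to C7. So two bonds form, C2-N1 and N4-C7, and a five-membered ring closes through C2, N5, N4, C7 and N1. N1-C7 drops to a single bond, and C2-N5 drops to a double bond. As drawn, from left to right, this step is a 1,3-dipolar cycloaddition of a nitrile imine to an imine.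

Now my questions. How high does the saddle point stand above the two separated molecules? Does that height stay put when I change the kind of energy I count in? I need a convention before I answer. Unless something else is named, an energy here is an electronic energy at ωB97M-V/def2-TZVP on geometries from B3LYP-D3(BJ)/def2-SVP in the gas phase, and a barrier is counted from the separated molecules.

Starting from the bare electronic energy, the calculation finds a barrier of 4.7 kcal/mol at ωB97M-V/def2-TZVP//B3LYP-D3(BJ)/def2-SVP in the gas phase, in electronic energy, above the separated molecules. Zero-point energy is my next stop. Including it, I get a barrier of 5.4 kcal/mol at ωB97M-V/def2-TZVP//B3LYP-D3(BJ)/def2-SVP in the gas phase, in electronic energy with zero-point energy, above the separated molecules. Going from electronic energy to electronic energy with zero-point energy at B3LYP-D3(BJ)/def2-SVP in the gas phase moves the barrier, counted from the separated molecules, by 0.7 kcal/mol, which counts as about the same. Next I write down a barrier of 5.2 kcal/mol at ωB97M-V/def2-TZVP//B3LYP-D3(BJ)/def2-SVP in the gas phase, in enthalpy, above the separated molecules.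

The free energy of activation is the free-energy difference between the transition state and the reactants in their standard state. The harmonic treatment gives a barrier of 17.8 kcal/mol at ωB97M-V/def2-TZVP//B3LYP-D3(BJ)/def2-SVP in the gas phase, in free energy (harmonic, 1 atm), above the separated molecules. Going from electronic energy to free energy (harmonic, 1 atm) at B3LYP-D3(BJ)/def2-SVP in the gas phase raises the barrier, counted from the separated molecules, by 13.1 kcal/mol. Low modes are the next choice. Treating them after Grimme, the calculation arrives at a barrier of 18.7 kcal/mol at ωB97M-V/def2-TZVP//B3LYP-D3(BJ)/def2-SVP in the gas phase, in free energy (low modes after Grimme, 1 atm), above the separated molecules. The standard state is my last choice. I switch it and note a barrier of 15.9 kcal/mol at ωB97M-V/def2-TZVP//B3LYP-D3(BJ)/def2-SVP in the gas phase, in free energy (harmonic, 1 M), above the separated molecules. For the low modes after Grimme I note a barrier of 16.8 kcal/mol at ωB97M-V/def2-TZVP//B3LYP-D3(BJ)/def2-SVP in the gas phase, in free energy (low modes after Grimme, 1 M), above the separated molecules.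

Now I go where the step leads. The step has a -50.4 kcal/mol reaction energy at B3LYP-D3(BJ)/def2-SVP in the gas phase, in electronic energy, between the minima at the two ends of the path. It also has a -56.6 kcal/mol reaction energy at ωB97M-V/def2-TZVP//B3LYP-D3(BJ)/def2-SVP in the gas phase, in electronic energy, between the minima at the two ends of the path.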